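I start where the forecaster started, with nothing but the two drawn molecules and the product. The forecaster saw an imine nitrogen reaching for the carbon of the other molecule. It pictured the methyl group being handed from one nitrogen to the other in the same motion.

Let me fix the names before I go on. In what follows, partner A is `C/[N:2]=[CH:6]/O`, which bears N2 and C6, and partner B is `C=[N:1][CH3:9]`, which bears N1 and C9. The whole change is `C=[N:1][CH3:9].C/[N:2]=[CH:6]/O>>C=[N:1][CH:6](O)[N:2](C)[CH3:9]`. I read off the drawing what has to happen. C6-N1 forms. N2-C9 forms. C9-N1 breaks. N2 is already joined to C6, so the reacting atoms N1, C6, N2 and C9 close a ring of four atoms. The hydroxyl group on C6 stays where it is. The methylene end on N1 stays too.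

Now the forecaster's reasoning, step by step. The forecaster judged the methyl transfer to be the costly part of the step. It reasoned that the methyl carbon would have to bond partially to two nitrogens at once inside a cramped four-centre arrangement. It expected poor overlap there, and it expected nothing along the way to ease the transfer. From that the forecaster concluded that the climb would be a costly one.

On geometry, the forecaster thought the two nitrogens electronically alike. The methyl carbon should therefore sit roughly midway between them. The forecaster reasoned that the lone pair on N1 would engage C6 before the methyl moved, so the contact between N1 and C6 should be tighter than either methyl contact. It also assumed that this new bond would still be only partly made at the top. Making and breaking were both expected to be under way and unfinished, so the forecaster pictured a saddle point in the middle of the path.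

That is the forecast. I turn to the computed saddle point and take the bonds one at a time.

I commit to the nitrogen-carbon contact as my opening question. The optimised structure has C6-N1 at 1.48 Å at the transition state, and the path ends with C6-N1 at 1.45 Å at the product end of the path. On this distance, the blind forecast of 1.80 Å for C6-N1 at the transition state is 0.32 Å longer than the calculated value.

Next, the methyl carbon and its new nitrogen. The saddle point shows N2-C9 at 2.20 Å. The forecast of 2.10 Å for N2-C9 is 0.10 Å shorter than the calculated value and counts as a hit.

The bond being given up belongs in the same look. It starts as C9-N1 at 1.44 Å at the reactant end of the path and stands as C9-N1 at 2.00 Å at the transition state.

Which motion carries the system over the top? The structure has a single imaginary frequency of 602i cm-1. Within that mode, of the stretching of the three forming and breaking bonds in the imaginary mode, C9-N1 makes up 66%, and of the stretching of the three forming and breaking bonds in the imaginary mode, C6-N1 makes up 2%.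

Lengths are one measure. I also want to know how far each bond has come electronically. A word on terms: by bond order is meant the Wiberg bond order in the IAO basis, by charge the IAO charge, at B3LYP-D3(BJ)/def2-SVP. For the contact to C6, C6-N1 has covered 92% of the way to its product bond order at the transition state. For the arriving methyl, N2-C9 has covered 42% of the way to its product bond order. For the departing one, C9-N1 has covered 55% of the way to its product bond order. Across them, the three forming and breaking bonds have made 63% of their change in bond order on average. As to where the saddle point sits, the blind forecast that the transition state would be central does not hold: the transition state is late.

What does each molecule pay to get into this shape? I need a convention before any energy: unless something else is named, an energy here is an electronic energy at ωB97M-V/def2-TZVP on geometries from B3LYP-D3(BJ)/def2-SVP in the gas phase, and a barrier is counted from the complex of the two partners. On the cost of bending, the electronic distortion energy of partner A at B3LYP-D3(BJ)/def2-SVP in the gas phase, 35.0 kcal/mol, is smaller than that of partner B, 71.1 kcal/mol. Against that stands an electronic interaction energy of -38.1 kcal/mol between the two distorted partners at the transition state at B3LYP-D3(BJ)/def2-SVP in the gas phase.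

Where does the path end up? The two ends are separated by a reaction energy of -5.0 kcal/mol in electronic energy between the minima at the two ends of the path at ωB97M-V/def2-TZVP//B3LYP-D3(BJ)/def2-SVP in the gas phase.

Now the height itself. I get a barrier in electronic energy above the complex of the two partners at ωB97M-V/def2-TZVP//B3LYP-D3(BJ)/def2-SVP in the gas phase that comes to 76.8 kcal/mol. Set against this number, the blind forecast of 48.0 kcal/mol for the barrier in electronic energy above the complex of the two partners at ωB97M-V/def2-TZVP//B3LYP-D3(BJ)/def2-SVP in the gas phase lies 28.8 kcal/mol under the calculated value.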